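`C[C@H:3]1[CH:9]=[C:7](C(F)F)[CH2:4][C:6](=O)[O:8]1`

Read off the drawing: a methyl group sits on C3, a difluoromethyl group on C7 and a carbonyl oxygen on C6, in `C[C@H:3]1[CH:9]=[C:7](C(F)F)[CH2:4][C:6](=O)[O:8]1>>C/[CH:3]=[CH:9]\[C:7](C(F)F)=[CH2:4].O=[C:6]=[O:8]`. The step drawn here, read from left to right, is a retro-hetero-Diels-Alder loss of carbon dioxide from a 3,6-dihydro-2-pyranone to a diene.

The left side is one molecule, `C[C@H:3]1[CH:9]=[C:7](C(F)F)[CH2:4][C:6](=O)[O:8]1`, a six-membered ring with one ring oxygen and one carbon-carbon double bond. The right side holds the diene `[CH2:4]=[C:7](/[CH:9]=[CH:3]\C)C(F)F` and carbon dioxide `O=[C:6]=[O:8]`. Two bonds break: C4-C6, between the ring methylene carbon and the carbonyl carbon, and C3-O8, between the methyl-bearing carbon and the ring oxygen. No pair of atoms that is unbonded on the left is bonded on the right. C6 and O8 end up in the carbon dioxide, where O8-C6 rises to a double bond. The other four ring atoms, C3, C9, C7 and C4, make up the chain of the diene. C7-C9 drops to a single bond. C4-C7 rises to a double bond, and C9-C3 rises to a double bond. In the diene, the difluoromethyl group is on the inner carbon C7, the methyl group is on the end carbon C3, and the other end, C4, is a methylene end. C3 is a stereocentre on the left and a carbon of a double bond on the right, drawn cis: the methyl group and C7 are on the same side of C9-C3.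

The geometries, the harmonic frequencies and the energies all come from one level, B3LYP-D3(BJ)/def2-SVP in the gas phase; each reaction energy is the difference between the separate, relaxed molecules of the two sides: what the product side has, less what the reactant side has; in this class one molecule becomes two. The correction of this step is -3.2 kcal/mol: its reaction energy is 6.9 kcal/mol in electronic energy and 3.7 kcal/mol with zero-point energy. Every vibration keeps some energy even at absolute zero, its zero-point energy; one molecule ends as two, so some vibrations have turned into free motion, and the product side holds less zero-point energy. Over 8,144 computed steps of every class in which one molecule becomes two (up to 24 non-hydrogen atoms), the median correction is -3.8 kcal/mol, four in five from -5.0 kcal/mol to -2.4 kcal/mol; for a step whose class is not counted, that gives: electronic reaction energy less 3.8 kcal/mol, margin 1.4 kcal/mol. -3.6 kcal/mol is the median correction of 492 counted steps of this one class; four in five of them lie from -3.9 kcal/mol to -3.3 kcal/mol; this step's own correction lies over that range. Knowing the class sharpens the estimate: take 3.6 kcal/mol off the electronic reaction energy of a further step to reach the one with zero-point energy, margin 0.3 kcal/mol, as far as that range reaches from the median; the two margins come from how far the corrections scatter; the error of the level itself is in neither. On this step the coarser rule gives 3.1 kcal/mol against 3.7 kcal/mol computed: 0.6 kcal/mol apart, inside the coarser rule's margin of 1.4 kcal/mol. By the class's rule the estimate is 6.9 kcal/mol less 3.6 kcal/mol, or 3.3 kcal/mol: a gap of 0.4 kcal/mol to the computed 3.7 kcal/mol, outside that rule's margin of 0.3 kcal/mol; of the two the class's rule lands nearer.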